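Question: how does the step `N#C[C:2]1=[C:10](C#N)[C@@:3]2(c3ccccc3Cl)[CH:9]=[CH:6][C@@H:1]1[CH2:5][CH2:7]2>>N#C[c:2]1[c:10](C#N)[c:3](-c2ccccc2Cl)[cH:9][cH:6][cH:1]1.[CH2:5]=[CH2:7]` run, and how high is its barrier?

C3 is a quaternary bridgehead: it carries the ortho-chlorophenyl group, and its neighbour C10 carries a cyano group. C1, the other bridgehead, carries only hydrogen, and its neighbour C2 holds the second cyano group. C2 and C10 share a double bond, C6 and C9 share the other one, and the ethano bridge C5-C7 joins C1 to C3. As drawn, C3-C7 and C1-C5 break, C5-C7 rises to a double bond, and the remaining ring carbons end as a benzene ring. As drawn, from left to right, this step is a retro-Diels-Alder loss of an alkene from a bicyclooctadiene to an arene.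

From the structures one would expect both bonds to stretch in a single passage with no intermediate. The forecaster reasoned that C3 would pass partial radical character into the chlorophenyl ring and towards C10, while C1 would have only its adjacent alkene for support, but was partly mistaken: allylic radical character from C3 falls on C2 and C6 rather than C10, and C1, like C3, lies next to both alkenes. It concluded that C3-C7 should therefore change before C1-C5. The forecaster argued that the barrier would come from stretching two carbon-carbon sigma bonds at once. The forecaster judged that a large release of energy and bonds stretched yet unbroken should put the transition state central.

Unless something else is named, an energy here is an electronic energy at B3LYP-D3(BJ)/def2-SVP in the gas phase, and a barrier is counted from the minimum at the reactant end of the path. Charges are IAO charges and bond orders are Wiberg bond orders in the IAO basis.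

Take the bridge bonds C3-C7 and C1-C5: 26% into the stretch of the path in which the bonds change, the electronic energy at B3LYP-D3(BJ)/def2-SVP in the gas phase stands at 24.3 kcal/mol above the minimum at the reactant end of the path; C3-C7 is 2.02 Å long (bond order 0.67), C1-C5 is 1.84 Å long (0.75).

Where does the transition state lie? The transition state comes at 44% of the stretch of the path in which the bonds change. The blind forecast that the transition state would be central holds: judged by how far the bond changes have come, the transition state is central.

How high does the path reach there? The calculation gives a barrier of 30.0 kcal/mol in electronic energy above the minimum at the reactant end of the path at B3LYP-D3(BJ)/def2-SVP in the gas phase. Beside it stands a barrier of 36.3 kcal/mol in electronic energy above the minimum at the reactant end of the path at ωB97M-V/def2-TZVP//B3LYP-D3(BJ)/def2-SVP in the gas phase. For the height of that climb, the blind forecast of 42.0 kcal/mol for the barrier in electronic energy above the minimum at the reactant end of the path at B3LYP-D3(BJ)/def2-SVP in the gas phase lies 12.0 kcal/mol over the calculated value.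

Next come the two bridge bonds on their own: C3-C7 reaches half of its change at 42% of the stretch of the path in which the bonds change, and C1-C5 reaches half of its change at 45% of that stretch. On the sequence of these two bonds, the blind forecast that C3-C7 would change before C1-C5 along the path has the numbers leaning in its favour: they put C3-C7 ahead, though not by enough on every measure for a firm call. Regarding the shape of the profile, the forecast that the path would run in one stage holds: along the path the bonds change in one stage.

Back at C3-C7 and C1-C5, 96% into the stretch of the path in which the bonds change, the electronic energy at B3LYP-D3(BJ)/def2-SVP in the gas phase stands at 11.3 kcal/mol above the minimum at the reactant end of the path; C3-C7 is 2.63 Å long (bond order 0.05), C1-C5 is 2.62 Å long (0.05).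

At 96% of that stretch the path is not yet at its end: the energy there lies 15.8 kcal/mol above the minimum at the product end of the path. The step has a -4.5 kcal/mol reaction energy in electronic energy between the minima at the two ends of the path at B3LYP-D3(BJ)/def2-SVP in the gas phase.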